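`C[C:2]1=[CH:4][C@H:10]2[CH2:7][CH2:1][C@@H:6]1[C:11]([N+](=O)[O-])=[C:9]2C(F)(F)F`

The bonds that have to be broken are C10-C7 and C6-C1, in the reaction `C[C:2]1=[CH:4][C@H:10]2[CH2:7][CH2:1][C@@H:6]1[C:11]([N+](=O)[O-])=[C:9]2C(F)(F)F>>C[c:2]1[cH:6][c:11]([N+](=O)[O-])[c:9](C(F)(F)F)[cH:10][cH:4]1.[CH2:1]=[CH2:7]`. As drawn, from left to right, this step is a retro-Diels-Alder loss of an alkene from a bicyclooctadiene to an arene.

The reactant is a bicyclic molecule whose two bridgehead carbons are joined by three bridges of two carbons each. C10 and C6 are the bridgeheads, and each carries one hydrogen. One bridge consists of the methylene carbons C7 and C1. Another holds C4, which is bonded to C10 and carries one hydrogen, and C2, which is bonded to C6 and carries the methyl group; C4-C2 is drawn double. The remaining bridge holds C9, which is bonded to C10 and bears the trifluoromethyl group, and C11, which is bonded to C6 and bears the nitro group; C11-C9 is drawn double.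

The product side holds two molecules, an arene and ethene. Ethene consists of C1 and C7, and C1-C7 rises to a double bond. The arene is a six-membered ring of C2, C6, C11, C9, C10 and C4. On that ring the methyl group stands meta to the nitro group and para to the trifluoromethyl group, and the nitro and trifluoromethyl groups are ortho neighbours. C10-C4, C10-C9, C2-C6 and C6-C11, drawn single in the reactant, gain double-bond character. C4-C2 and C11-C9 become ring bonds of the arene. No pair of atoms unbonded in the reactant is bonded on the product side.

The energies are electronic, in the gas phase; each reaction energy is taken between the separate, relaxed molecules of the two sides; one set of geometries, optimised at B3LYP-D3(BJ)/def2-SVP, serves both levels. From M06-2X/def2-TZVP to ωB97M-V/def2-TZVP this step's reaction energy goes from 2.3 kcal/mol to 5.8 kcal/mol; that is a shift of +3.5 kcal/mol. Among the 174 steps counted for this class, the same change of level shifts the reaction energy by +3.3 kcal/mol in the median, by +2.9 kcal/mol to +3.8 kcal/mol in eight of ten; among those counted, this step lies inside that span. For a further step in this class, the reaction energy at ωB97M-V/def2-TZVP is estimated as the one at M06-2X/def2-TZVP plus 3.3 kcal/mol, usually to within 0.5 kcal/mol, as far as that span reaches from the median; what the margin covers is the shift's spread among the counted steps, not the error of either level. Worked on this step, 2.3 kcal/mol plus 3.3 kcal/mol makes 5.6 kcal/mol; the value computed at ωB97M-V/def2-TZVP is 5.8 kcal/mol; the difference, 0.2 kcal/mol, is inside the margin; without the median shift the two values lie 3.5 kcal/mol apart.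

How often such an estimate holds was counted on some computed cases of the class; for further cases it may hold less often.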